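Question: what does "the barrier" mean for the ring-forming addition `C/[N+:5]([CH2-:1])=[CH:7]/C#N.C[C:9](C=O)=[CH2:8]>>C[N:5]1[CH2:1][CH2:8][C@:9](C)(C=O)[C@@H:7]1C#N`, and how does its value depend on how it is quoted?

Start from the drawn structures. In `C/[N+:5]([CH2-:1])=[CH:7]/C#N` the nitrogen N5 carries a formal positive charge and a methyl group. On one side of it stands the methylene C1 with its formal negative charge, on the other C7, which bears a cyano group. In `C[C:9](C=O)=[CH2:8]` C8 is an unsubstituted methylene end, and C9 carries a methyl group and an aldehyde group. C7-C9 forms and C1-C8 forms, so a five-membered ring closes, and the product `CN1CC[C@](C)(C=O)[C@@H]1C#N` has no formal charges. The saddle point treated is the exo one, with the enal s-trans.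

From the structures alone the forecaster expected a low barrier and a strongly negative reaction energy. It reasoned that the ylide is a high-energy species meeting a suitable alkene, and that two pi systems would become two strong sigma bonds while the charge separation disappears. The cyano group was thought to stabilise the ylide and should make the climb somewhat harder. The forecaster also argued that joining the two substituted carbons would cost extra energy at the saddle point, and that the quaternary carbon should make the product somewhat poorer in energy.

Now the convention: the level is ωB97M-V/def2-TZVP//B3LYP-D3(BJ)/def2-SVP in the gas phase and the energies are given in electronic energy, unless something else is named; a barrier is counted from the separated molecules. For the climb to the saddle point the calculation gives a 2.8 kcal/mol barrier in electronic energy above the separated molecules at ωB97M-V/def2-TZVP//B3LYP-D3(BJ)/def2-SVP in the gas phase. Concerning this quantity, the blind forecast of 9.5 kcal/mol for the barrier in electronic energy above the separated molecules at ωB97M-V/def2-TZVP//B3LYP-D3(BJ)/def2-SVP in the gas phase came out 6.7 kcal/mol too high. The two sides of the equation are separated by a reaction energy of -58.5 kcal/mol in electronic energy between the separate, relaxed molecules of the two sides at ωB97M-V/def2-TZVP//B3LYP-D3(BJ)/def2-SVP in the gas phase. The blind forecast of -44.0 kcal/mol for the reaction energy in electronic energy between the separate, relaxed molecules of the two sides at ωB97M-V/def2-TZVP//B3LYP-D3(BJ)/def2-SVP in the gas phase came out 14.5 kcal/mol too high.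

The kind of energy comes next. With vibrational zero-point terms included, the same saddle point has a 4.4 kcal/mol barrier in electronic energy with zero-point energy above the separated molecules at ωB97M-V/def2-TZVP//B3LYP-D3(BJ)/def2-SVP in the gas phase. The thermal step beyond that leads to a 3.8 kcal/mol barrier in enthalpy above the separated molecules at ωB97M-V/def2-TZVP//B3LYP-D3(BJ)/def2-SVP in the gas phase. The free-energy version is a 17.1 kcal/mol barrier in free energy (harmonic, 1 atm) above the separated molecules at ωB97M-V/def2-TZVP//B3LYP-D3(BJ)/def2-SVP in the gas phase. As a shift, going from electronic energy to free energy (harmonic, 1 atm) at B3LYP-D3(BJ)/def2-SVP in the gas phase raises the barrier, counted from the separated molecules, by 14.3 kcal/mol. Treating the low modes differently yields a 17.7 kcal/mol barrier in free energy (low modes after Grimme, 1 atm) above the separated molecules at ωB97M-V/def2-TZVP//B3LYP-D3(BJ)/def2-SVP in the gas phase. The standard state of a free energy for dissolved species is a fixed reference concentration of one mole per litre for every species, in place of a reference pressure. In that standard state one finds a 15.2 kcal/mol barrier in free energy (harmonic, 1 M) above the separated molecules at ωB97M-V/def2-TZVP//B3LYP-D3(BJ)/def2-SVP in the gas phase, and with both changes applied a 15.8 kcal/mol barrier in free energy (low modes after Grimme, 1 M) above the separated molecules at ωB97M-V/def2-TZVP//B3LYP-D3(BJ)/def2-SVP in the gas phase.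

Last, the level of theory on unchanged geometries: with the saddle point and the minima on both sides kept as optimised at B3LYP-D3(BJ)/def2-SVP, the barrier in electronic energy above the separated molecules in the gas phase comes to -1.7 kcal/mol at B3LYP-D3(BJ)/def2-SVP, 2.6 kcal/mol at M06-2X/def2-TZVP, -2.8 kcal/mol at PBE0-D3(BJ)/def2-SVP and 2.8 kcal/mol at ωB97M-V/def2-TZVP. Against the geometry's own level, going from B3LYP-D3(BJ)/def2-SVP to M06-2X/def2-TZVP//B3LYP-D3(BJ)/def2-SVP, in electronic energy in the gas phase, raises the barrier, counted from the separated molecules, by 4.4 kcal/mol. For the remaining functional, going from B3LYP-D3(BJ)/def2-SVP to PBE0-D3(BJ)/def2-SVP//B3LYP-D3(BJ)/def2-SVP, in electronic energy in the gas phase, lowers the barrier, counted from the separated molecules, by 1.1 kcal/mol.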